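What sits on the reacting atoms? In `[H]/N=[C:6](/C)[CH:9]=C`, C6 is the imine carbon. It carries a methyl group, the doubly bonded nitrogen with its hydrogen, and the vinyl group through C9. In `C[NH:2]C`, N2 carries two methyl groups and the hydrogen H2.

Which bonds have to change? The products are `[H]/N=[C:6](/C)[N:2](C)C` and `C=[CH2:9]`. N2-C6 forms and H2-C9 forms. N2-H2 breaks and C6-C9 breaks. The four reacting atoms make up a ring of four atoms at the transition state.

What would one expect from the drawings alone? The forecaster reasoned that C6 is electrophilic and that the amine is a reasonable nucleophile, so that the nitrogen-carbon bond should be the more advanced of the two bonds at N2. It thought, mistakenly, that negative charge growing on C9 could spread over the vinyl group toward the imine nitrogen; the charge left by breaking C6-C9 sits in a σ orbital, at right angles to the vinyl π system. The forecaster judged that handing a proton to a carbon is costly, so the bond from N2 to H2 should be only partly loosened at the saddle point. The methyl groups were expected to lengthen the forming bond somewhat. For the barrier, the forecaster argued that a tight four-centre arrangement and a weakly basic carbon should make the climb a high one.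

The saddle point and the energies are the RGD1 data set's: electronic energies at B3LYP-D3/TZVP in the gas phase, each side as the set optimised it, each molecule on its own. The set assigned the saddle point to this reaction with a trained classifier and reports no path followed from it at a DFT level. Bond orders (Wiberg, IAO basis) and IAO charges are ours, at B3LYP-D3(BJ)/def2-SVP on the set's geometries.

How long are the four bonds at the saddle point? The optimised structure has H2-C9 at 1.86 Å and N2-C6 at 1.58 Å and N2-H2 at 1.07 Å and C6-C9 at 2.38 Å at the transition state.

How do the two distances at nitrogen compare with the forecast? For the forming bond, the forecast of 1.80 Å for N2-C6 came out 0.22 Å too long. The forecast of 1.30 Å for N2-H2 came out 0.23 Å too long.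

How far has each bond come? By bond order, N2-C6 has made 69% of its change in bond order, and C6-C9 has made 76% of its change in bond order. For the two bonds to hydrogen, N2-H2 has made 25% of its change in bond order, and H2-C9 has made 16% of its change in bond order. On the pair at N2: the forecast that N2-C6 would be further along than N2-H2 at the transition state holds: at the transition state, N2-C6 is further along than N2-H2; by the shares of their change, 69% for N2-C6 and 25% for N2-H2. Around the ring as a whole, the four forming and breaking bonds have made 46% of their change in bond order on average, and the saddle point is central.

How high is the barrier? The calculation finds a barrier above the separate reactants that comes to 71.4 kcal/mol. Set against that number, the blind forecast of 52.0 kcal/mol for the barrier came out 19.4 kcal/mol too low.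

How do the two sides compare? The step comes with a -3.2 kcal/mol reaction energy. The way back has a 74.6 kcal/mol reverse barrier above the separate products.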